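`CCC[C-:3]([C:8](C)=[CH2:5])[N+:6](C)=[CH2:4]>>CCC[C:3]1=[C:8](C)[CH2:5][CH2:4][N:6]1C`

`C[C:8](=[CH2:5])[C-:3](c1cccc(Cl)c1)[N+:6](C)=[CH2:4]>>C[C:8]1=[C:3](c2cccc(Cl)c2)[N:6](C)[CH2:4][CH2:5]1`

The two reactions shown share their class: either one, taken from left to right as drawn, is a 1,5-electrocyclisation of a C-vinyl azomethine ylide.

Both reactions start from the same five-atom chain. C5, a methylene end, is double-bonded to C8, which carries a methyl group; C8 is joined to C3; C3 is joined to N6, which carries a methyl group of its own; and N6 is double-bonded to C4, the other methylene end. On the left-hand side of each reaction this chain is open, with a formal negative charge on C3 and a formal positive charge on N6. On the right-hand side stands a neutral five-membered ring with one nitrogen in it. The new bond is C4-C5, which forms between the two methylene ends and closes the ring. C3-C8 rises to a double bond. N6-C4 and C8-C5 each drop to a single bond. The one group that differs stands on C3: a propyl chain in the propyl member, a 3-chlorophenyl ring in the 3-chlorophenyl member. On both sides of each reaction it sits directly on C3, an atom of the changing C3-C8 bond. From the new bond it stands one atom removed at each end, with N6 between C3 and C4, and C8 between C3 and C5.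

The structures of reactants and products were optimised once, at B3LYP-D3(BJ)/def2-SVP, and their harmonic frequencies come from that level too; reaction energies are ranked with their signs, the more negative being the lower, and not ranked at 1.0 kcal/mol or less apart; neither the level nor the medium changes: each number is a reaction energy at B3LYP-D3(BJ)/def2-SVP in the gas phase; for both members the reaction energy is taken between the reactant and the product, each at its lowest located minimum, right-hand side less left-hand side; zero-point correction means adding, for each molecule, the energy that its harmonic vibrations keep at absolute zero.

Taken in electronic energy, the reaction energy is -45.6 kcal/mol in the propyl member's case and -43.5 kcal/mol in the 3-chlorophenyl member's; the difference comes to 2.1 kcal/mol, and the lower value belongs to the propyl member.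

In the zero-point-corrected energy the propyl member shows a reaction energy of -43.7 kcal/mol, the 3-chlorophenyl member one of -41.3 kcal/mol: a difference of 2.4 kcal/mol, and the propyl member lies lower.

On paper, the 3-chlorophenyl member's reaction forwards and the propyl member's backwards add up to an exchange, whose energy is the 3-chlorophenyl member's reaction energy less the propyl member's.

The propyl member's reaction energy shifts by +1.9 kcal/mol between electronic energy and the zero-point-corrected energy; the 3-chlorophenyl member's shifts by +2.2 kcal/mol; that takes the difference from +2.1 kcal/mol to +2.4 kcal/mol: a change of 0.3 kcal/mol.

For 154 counted pairs from 112 reactions of the class, one reaction energy shifts by 2.1 kcal/mol and a pair's difference by 0.2 kcal/mol (median sizes); in eight pairs out of ten the difference changes by 0.5 kcal/mol at most; ranking is possible in electronic energy for 132 pairs: in the zero-point-corrected energy the ranking comes out the same in 128, opposite in none, too close to call in 4; this pair is one of the pairs counted for the class.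

If a further pair from the class is to be judged, the difference in the zero-point-corrected energy can be put equal to the one in electronic energy, a rule that is off by 0.5 kcal/mol or less eight times out of ten; in 128 of the 132 ranked pairs the lower member stays the same; single reaction energies are shifted at least twice as much, 2.1 kcal/mol against 0.2 kcal/mol in the median; whether the harmonic treatment is right in itself, these counts do not say.

Held against that rule, this pair's difference changes by 0.3 kcal/mol, within the rule's 0.5 kcal/mol; and the propyl member keeps the lower reaction energy from electronic energy to the zero-point-corrected energy.

How often such an estimate holds was counted on some computed cases of the class; for further cases it may hold less often.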